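`C/[N+:4]([CH2-:7])=[CH:5]\C.COC(=O)C[C:1]#[CH:9]`

The bonds of this step change in a ring of five atoms, N4, C5, C1, C9 and C7, and the reaction as drawn is `C/[N+:4]([CH2-:7])=[CH:5]\C.COC(=O)C[C:1]#[CH:9]>>COC(=O)C[C:1]1=[CH:9][CH2:7][N:4](C)[C@H:5]1C`. As drawn, from left to right, this step is a 1,3-dipolar cycloaddition of an azomethine ylide to an alkyne. The azomethine ylide `[CH2-:7]/[N+:4](C)=[CH:5]/C` holds three of these atoms in a chain: C7 is a methylene end with a formal negative charge, N4 in the middle bears a formal positive charge and a methyl group, and C5 carries one hydrogen and a methyl group and is drawn double-bonded to N4. The alkyne `[CH:9]#[C:1]CC(=O)OC` brings the other two atoms: C1 and C9 are joined by a triple bond, C9 carries a hydrogen, and C1 carries a methylene group that bears the methyl ester group. The product `COC(=O)C[C:1]1=[CH:9][CH2:7][N:4](C)[C@H:5]1C` has a five-membered ring with one nitrogen, and its formal charges are gone. Two bonds form, C5-C1 and C7-C9. C5-N4 drops to a single bond, and C1-C9 goes from a triple to a double bond as drawn. Each end of the ylide thus pairs with one alkyne carbon: C5 with C1, which bears the side chain, and C7 with C9, which bears the hydrogen. As drawn, N4 remains bonded to both C5 and C7.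

In what follows, the level is B3LYP-D3(BJ)/def2-SVP in the gas phase, the energies are given in electronic energy and a barrier is counted from the complex of the two partners, unless something else is named, and bond orders are Wiberg bond orders in the IAO basis. The atoms to look at are the two pairs C5 and C1, C7 and C9. 1% into the stretch of the path in which the bonds change, the electronic energy at B3LYP-D3(BJ)/def2-SVP in the gas phase stands at 1.1 kcal/mol above the complex of the two partners; C5-C1 is 2.82 Å long (bond order 0.07), C7-C9 is 2.77 Å long (0.08). Where does the transition state lie on this path? 21% of the stretch of the path in which the bonds change lies before the transition state. How high is the barrier there? The calculation gives a barrier of 2.0 kcal/mol at B3LYP-D3(BJ)/def2-SVP in the gas phase, in electronic energy, above the complex of the two partners. Beside it stands a barrier of 2.8 kcal/mol at ωB97M-V/def2-TZVP//B3LYP-D3(BJ)/def2-SVP in the gas phase, in electronic energy, above the complex of the two partners. How far have the two forming bonds changed at that point? The two forming bonds have made 16% of their change in bond order at the transition state, on average: by that measure (under 40% early, over 60% late) it is early; where it lies on the way, in per cent of the stretch, is another measure. The path runs in one stage. The next point again turns on C5-C1 and C7-C9, the two bonds of the new ring. 50% into the stretch of the path in which the bonds change, the electronic energy at B3LYP-D3(BJ)/def2-SVP in the gas phase stands at 6.9 kcal/mol below the complex of the two partners; C5-C1 is 2.29 Å long (bond order 0.47), C7-C9 is 2.13 Å long (0.56). The path goes on beyond the point at 50% of that stretch: the energy there is still 69.8 kcal/mol above the minimum at the product end of the path. The step has a -76.7 kcal/mol reaction energy at B3LYP-D3(BJ)/def2-SVP in the gas phase, in electronic energy, between the minima at the two ends of the path.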